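`O=C(C(F)(F)F)[CH:8]=[CH2:5].O=[N+]([O-])c1ccc([C:6](=[O:7])[O:3][OH:10])cc1`

C8 of the alkene carries a carbonyl group whose carbon also bears a trifluoromethyl group, and C5 is a methylene end. In the peracid, O10 carries H10 and is bonded to O3; O3 sits on C6, the carbonyl carbon that also bears O7 and a benzene ring with a nitro group in the para position. The whole step is drawn as `O=C(C(F)(F)F)[CH:8]=[CH2:5].O=[N+]([O-])c1ccc([C:6](=[O:7])[O:3][OH:10])cc1>>O=C(C(F)(F)F)[C@H:8]1[CH2:5][O:10]1.O=[N+]([O-])c1ccc([C:6]([OH:7])=[O:3])cc1`. As drawn, from left to right, this step is an epoxidation of an alkene by a peracid (the Prilezhaev reaction). Across the arrow, C5-O10 and C8-O10 form, O10-O3 and O10-H10 break, and H10-O7 forms. C5-C8 drops to a single bond, O3-C6 rises to a double bond, and C6-O7 drops to a single bond. The alkene thus leaves as a three-membered ring of two carbons and one oxygen. The transition state is s-cis: the oxygen of the non-reacting carbonyl group lies on the same side of its bond to C8 as the double bond C5-C8.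

How high is the saddle point of this step? And which number is meant by its height, once the kind of energy is allowed to vary? A convention comes before any value: barriers are counted from the separated molecules; unless something else is named they are given in electronic energy, in the gas phase, at ωB97M-V/def2-TZVP//B3LYP-D3(BJ)/def2-SVP. The starting point on this ladder is a barrier of 27.4 kcal/mol above the separated molecules, in electronic energy at ωB97M-V/def2-TZVP//B3LYP-D3(BJ)/def2-SVP in the gas phase. The first correction in line brings a barrier of 27.3 kcal/mol above the separated molecules, in electronic energy with zero-point energy at ωB97M-V/def2-TZVP//B3LYP-D3(BJ)/def2-SVP in the gas phase. The next rung is a barrier of 27.2 kcal/mol above the separated molecules, in enthalpy at ωB97M-V/def2-TZVP//B3LYP-D3(BJ)/def2-SVP in the gas phase.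

The quantity that enters the rate constant of transition-state theory compares the transition state with the reactants in their standard state, with the thermal terms of both included. The harmonic treatment of the vibrations places this step at a barrier of 38.1 kcal/mol above the separated molecules, in free energy (harmonic, 1 atm) at ωB97M-V/def2-TZVP//B3LYP-D3(BJ)/def2-SVP in the gas phase. Treating the low modes separately leads to a barrier of 40.6 kcal/mol above the separated molecules, in free energy (low modes after Grimme, 1 atm) at ωB97M-V/def2-TZVP//B3LYP-D3(BJ)/def2-SVP in the gas phase. The standard state is the last choice on the ladder. With the harmonic treatment, the saddle point then stands at a barrier of 36.2 kcal/mol above the separated molecules, in free energy (harmonic, 1 M) at ωB97M-V/def2-TZVP//B3LYP-D3(BJ)/def2-SVP in the gas phase. With the separate treatment of the low modes, the calculation places it at a barrier of 38.7 kcal/mol above the separated molecules, in free energy (low modes after Grimme, 1 M) at ωB97M-V/def2-TZVP//B3LYP-D3(BJ)/def2-SVP in the gas phase.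

The step has a -50.5 kcal/mol reaction energy between the minima at the two ends of the path, in electronic energy at B3LYP-D3(BJ)/def2-SVP in the gas phase. The path shows a -51.4 kcal/mol reaction energy between the minima at the two ends of the path, in electronic energy at ωB97M-V/def2-TZVP//B3LYP-D3(BJ)/def2-SVP in the gas phase.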